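In `F[C@H:5]1[CH2:1][CH:3]=[N:4]1>>F/[CH:5]=[N:4]/[CH:3]=[CH2:1]` one bond has to break, C1-C5, the ring bond between the methylene carbon and the carbon that carries fluorine. No two atoms that were apart become joined. The rest is a reshuffling of the bonds that remain: C1-C3 rises to a double bond, N4-C5 rises to a double bond, and C3-N4 drops to a single bond. The reactant `F[C@H:5]1[CH2:1][CH:3]=[N:4]1` is a four-membered ring with one nitrogen and a fluorine on one carbon. The product `[CH2:1]=[CH:3]/[N:4]=[CH:5]/F` is an open chain running C1, C3, N4, C5, with the fluorine still on C5. The step drawn here, read from left to right, is a four-electron ring opening of a 1-azetine.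

How high is the climb between these two structures? Is that one number, or does it depend on the kind of energy quoted, on the method, on what surrounds the molecule?

To start somewhere, the level is ωB97M-V/def2-TZVP//B3LYP-D3(BJ)/def2-SVP in the gas phase and the energies are given in electronic energy, unless something else is named; a barrier is counted from the reactant at its lowest located minimum. On that footing the ring opening has a 29.2 kcal/mol barrier in electronic energy above the reactant at its lowest located minimum at ωB97M-V/def2-TZVP//B3LYP-D3(BJ)/def2-SVP in the gas phase. Now the bare electronic energy gets its corrections, one at a time. With vibrations at their zero point, the step has a 27.8 kcal/mol barrier in electronic energy with zero-point energy above the reactant at its lowest located minimum at ωB97M-V/def2-TZVP//B3LYP-D3(BJ)/def2-SVP in the gas phase. The next kind along gives a 27.7 kcal/mol barrier in enthalpy above the reactant at its lowest located minimum at ωB97M-V/def2-TZVP//B3LYP-D3(BJ)/def2-SVP in the gas phase. A synthetic chemist usually reaches for the free energy, and here that is a 27.8 kcal/mol barrier in free energy (harmonic, 1 atm) above the reactant at its lowest located minimum at ωB97M-V/def2-TZVP//B3LYP-D3(BJ)/def2-SVP in the gas phase. The same move can be made on the optimisation method itself: going from electronic energy to free energy (harmonic, 1 atm) at B3LYP-D3(BJ)/def2-SVP in the gas phase lowers the barrier, counted from the reactant at its lowest located minimum, by 1.5 kcal/mol. A different handling of the low modes brings a 27.8 kcal/mol barrier in free energy (low modes after Grimme, 1 atm) above the reactant at its lowest located minimum at ωB97M-V/def2-TZVP//B3LYP-D3(BJ)/def2-SVP in the gas phase. The standard state of a free energy is the fixed concentration of dissolved species, or pressure of a gas, to which that free energy is referred. Switching that reference gives a 27.8 kcal/mol barrier in free energy (harmonic, 1 M) above the reactant at its lowest located minimum at ωB97M-V/def2-TZVP//B3LYP-D3(BJ)/def2-SVP in the gas phase. With both choices switched, the step has a 27.8 kcal/mol barrier in free energy (low modes after Grimme, 1 M) above the reactant at its lowest located minimum at ωB97M-V/def2-TZVP//B3LYP-D3(BJ)/def2-SVP in the gas phase.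

What does the choice of method do to the number, with the structures left alone? With the saddle point and the minima on both sides kept as optimised at B3LYP-D3(BJ)/def2-SVP, the barrier in electronic energy above the reactant at its lowest located minimum in the gas phase comes to 26.3 kcal/mol at B3LYP-D3(BJ)/def2-SVP, 30.1 kcal/mol at M06-2X/6-31G(d), 30.4 kcal/mol at ωB97X-D/6-311+G(d,p), 29.8 kcal/mol at ωB97X-D/def2-TZVP and 29.2 kcal/mol at ωB97M-V/def2-TZVP. Taken one at a time, in electronic energy in the gas phase, the change from B3LYP-D3(BJ)/def2-SVP to M06-2X/6-31G(d)//B3LYP-D3(BJ)/def2-SVP raises the barrier, counted from the reactant at its lowest located minimum, by 3.7 kcal/mol. Next, in electronic energy in the gas phase, the change from B3LYP-D3(BJ)/def2-SVP to ωB97X-D/6-311+G(d,p)//B3LYP-D3(BJ)/def2-SVP raises the barrier, counted from the reactant at its lowest located minimum, by 4.1 kcal/mol. The last of these comparisons is this: in electronic energy in the gas phase, the change from B3LYP-D3(BJ)/def2-SVP to ωB97X-D/def2-TZVP//B3LYP-D3(BJ)/def2-SVP raises the barrier, counted from the reactant at its lowest located minimum, by 3.5 kcal/mol.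

And what happens once a solvent surrounds the molecule? For the first solvent and model, going from the gas phase to a conductor-like polarizable continuum model of toluene at B3LYP-D3(BJ)/def2-SVP, in electronic energy, moves the barrier, counted from the reactant at its lowest located minimum, by 0.6 kcal/mol, which counts as about the same. With the second model of that solvent, going from the gas phase to the SMD (solvation model based on density) continuum model of toluene at B3LYP-D3(BJ)/def2-SVP, in electronic energy, raises the barrier, counted from the reactant at its lowest located minimum, by 1.6 kcal/mol. In the other solvent, going from the gas phase to a conductor-like polarizable continuum model of acetonitrile at B3LYP-D3(BJ)/def2-SVP, in electronic energy, raises the barrier, counted from the reactant at its lowest located minimum, by 1.1 kcal/mol. The second model there tells its own story: going from the gas phase to the SMD (solvation model based on density) continuum model of acetonitrile at B3LYP-D3(BJ)/def2-SVP, in electronic energy, raises the barrier, counted from the reactant at its lowest located minimum, by 2.3 kcal/mol.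

Where does the step lead? The ring opening has a reaction energy in electronic energy between the minima at the two ends of the path at B3LYP-D3(BJ)/def2-SVP in the gas phase that comes to -12.3 kcal/mol. It also has a reaction energy in electronic energy between the minima at the two ends of the path at ωB97M-V/def2-TZVP//B3LYP-D3(BJ)/def2-SVP in the gas phase that comes to -7.8 kcal/mol.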